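`O=c1o[cH:6][c:7](C(F)(F)F)[cH:1][cH:8]1.CC(C)(C)[C:5]#[CH:4]>>CC(C)(C)[C:5]1=[CH:4][C@H:8]2C(=O)O[C@@H:6]1[C:7](C(F)(F)F)=[CH:1]2`

`O=c1o[cH:6][c:7](C(F)(F)F)[cH:1][cH:8]1.CS[C:5]#[CH:4]>>CS[C:5]1=[CH:4][C@H:8]2C(=O)O[C@@H:6]1[C:7](C(F)(F)F)=[CH:1]2`

Each of the two reactions drawn here, read from left to right, is a Diels-Alder reaction of a 2-pyrone with an alkyne.

The tert-butyl member and the methylthio member differ in one group, the substituent on C5 of the alkyne: a tert-butyl group in the one, and in the other a methylthio group attached through its sulfur atom. The partner in both reactions is a pyrone, a six-membered ring that holds one oxygen atom with a carbonyl carbon beside it. Its remaining ring atoms, C8, C1, C7 and C6, run in sequence from the carbonyl carbon round to the ring oxygen, and C7 bears a trifluoromethyl group. The alkyne is terminal, with hydrogen on C4. In both reactions two bonds form, C8-C4 and C6-C5, and no bond is drawn as breaking. The triple bond C4-C5 becomes a double bond. Within the pyrone, C8-C1 drops to a single bond, C7-C6 drops to a single bond, and C1-C7 rises to a double bond. The varied group thus stands directly on C5, an atom that acquires a new bond to C6. Each product is a bridged bicyclic lactone: the carbocycle C8, C4, C5, C6, C7, C1 is spanned from C8 to C6 by the bridge of the carbonyl carbon and the ring oxygen.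

The geometries come from B3LYP-D3(BJ)/def2-SVP for both levels; a barrier means, for both members, the height above the separated molecules; electronic energy and the gas phase hold for every barrier here; gaps of 1.0 kcal/mol or less are left uncalled.

The barriers at B3LYP-D3(BJ)/def2-SVP are 17.6 kcal/mol for the tert-butyl member and 15.8 kcal/mol for the methylthio member, a gap of 1.8 kcal/mol with the methylthio member as the lower.

At ωB97M-V/def2-TZVP, the tert-butyl member has a barrier of 22.6 kcal/mol and the methylthio member one of 20.3 kcal/mol; the methylthio member's is the lower by 2.3 kcal/mol.

The change from B3LYP-D3(BJ)/def2-SVP to ωB97M-V/def2-TZVP moves the tert-butyl member's barrier by +5.0 kcal/mol and the methylthio member's by +4.5 kcal/mol; the gap between the two, counted as the methylthio member's barrier less the tert-butyl member's, changes from -1.8 kcal/mol to -2.3 kcal/mol, by 0.5 kcal/mol.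

With 533 pairs of 315 reactions of this class counted, a gap moves by 0.6 kcal/mol in the median where a barrier moves by 4.6 kcal/mol (sizes alone), and by 1.4 kcal/mol or less in eight pairs of ten; where the gap is called at B3LYP-D3(BJ)/def2-SVP, in 344 pairs, the order holds at ωB97M-V/def2-TZVP in 251, turns in 14 and is too close to call in 79; this pair is among those counted.

When a further pair of the class is taken up, take the gap at B3LYP-D3(BJ)/def2-SVP as the estimate of the gap at ωB97M-V/def2-TZVP, usually to within 1.4 kcal/mol; a single barrier is another matter: its median move, 4.6 kcal/mol, is at least twice the gap's, 0.6 kcal/mol; none of these numbers says how accurate either level is.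

This pair's gap moves by 0.5 kcal/mol, within the 1.4 kcal/mol that eight of ten keep; the methylthio member has the lower barrier at B3LYP-D3(BJ)/def2-SVP and at ωB97M-V/def2-TZVP alike: the order holds.

How often such an estimate holds was counted on some computed cases of the class; for further cases it may hold less often.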